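`COC(=O)C[C@:9](C(C)C)([C:3](=[O:7])[O-:8])[N+:4](=[O:10])[O-:5]`

Bonds to make: none. Bond to break: C3-C9. Written out with labels, the step is `COC(=O)C[C@:9](C(C)C)([C:3](=[O:7])[O-:8])[N+:4](=[O:10])[O-:5]>>COC(=O)C[C:9](C(C)C)=[N+:4]([O-:10])[O-:5].[C:3](=[O:7])=[O:8]`. As drawn, from left to right, this step is a loss of carbon dioxide from a nitroacetate anion.

Read the left side atom by atom. C9 is a stereocentre with four different groups on it: C3 of the carboxylate, N4 of the nitro group, an isopropyl group, and a methylene that leads on to the methyl ester. C3 is double-bonded to O7 and single-bonded to O8, and O8 has the formal minus of the carboxylate. N4 has a formal plus, with a double bond to O10 and a single bond to O5, and O5 has a formal minus.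

On the right, C3 has gone off with O7 and O8 as `O=C=O`, and the remaining fragment is `COC(=O)C[C:9](C(C)C)=[N+:4]([O-:10])[O-:5]`. In that fragment C9 has three neighbours: the isopropyl carbon, the methylene and N4. Its stereocentre is gone. N4 still has a formal plus, and O10 and O5 each have a formal minus. Both sides carry one negative charge overall. The methyl ester group is drawn the same on both sides.

Comparing the two drawings, C9-N4 rises to a double bond, N4-O10 drops to a single bond, and O8-C3 rises to a double bond. The distance C3-C9 and its bond order are what I read at each stop on the path.

Ground rules for the numbers. Here the level is B3LYP-D3(BJ)/ma-def2-SVP (with p functions on hydrogen) in a conductor-like polarizable continuum model of water, energies are told in electronic energy and a barrier is measured from the minimum at the reactant end of the path, save where something else is named; the geometries were optimised in that medium too. The bond orders are of Wiberg's kind, in the IAO basis and the charges are IAO charges. The path runs in one stage.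

Start with C3-C9: at 2% of the stretch of the path in which the bonds change, the electronic energy at B3LYP-D3(BJ)/ma-def2-SVP (with p functions on hydrogen) in a conductor-like polarizable continuum model of water is 2.5 kcal/mol above the minimum at the reactant end of the path, with C3-C9 at 1.68 Å (bond order 0.79).

By what point of the stretch has C3-C9 made half of its change? C3-C9 has made half of its change by 44% of the stretch of the path in which the bonds change.

Where does the transition state lie? The transition state comes at 63% of that stretch.

How far has C3-C9 gone in its bond order at that transition state? At the transition state the breaking bond stands at 73% of its change in bond order; under 40% counts as early and over 60% as late, so it is late; the per cent of the stretch measures something else, the place on the way.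

Now look at C3-C9 at that spot: at 63% of the stretch of the path in which the bonds change, the electronic energy at B3LYP-D3(BJ)/ma-def2-SVP (with p functions on hydrogen) in a conductor-like polarizable continuum model of water is 13.7 kcal/mol above the minimum at the reactant end of the path, with C3-C9 at 2.29 Å (bond order 0.22). From the point at 63% of that stretch the energy has 6.5 kcal/mol yet to fall to the minimum at the product end of the path. The calculation gives a reaction energy that comes to 7.2 kcal/mol between the minima at the two ends of the path, in electronic energy at B3LYP-D3(BJ)/ma-def2-SVP (with p functions on hydrogen) in a conductor-like polarizable continuum model of water.

How high is the barrier? The calculation finds a barrier that comes to 13.7 kcal/mol above the minimum at the reactant end of the path, in electronic energy at B3LYP-D3(BJ)/ma-def2-SVP (with p functions on hydrogen) in a conductor-like polarizable continuum model of water. Next to it stands a barrier that comes to 17.8 kcal/mol above the minimum at the reactant end of the path, in electronic energy at ωB97M-V/def2-TZVP//B3LYP-D3(BJ)/ma-def2-SVP (with p functions on hydrogen) in a conductor-like polarizable continuum model of water.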